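A: Here is the step: `c12OC[C@H:7](Cc2c(cc(O)c1)O)OC(c1cc(O)ccc1)=O.c1cc2C([N:5]([O:3])C(=O)c2cc1)=O>>Oc1cc2OC[C:7](Cc2c(O)c1)OC(=O)c1cc(O)ccc1.c1c2C([N:5](C(c2ccc1)=O)[OH:3])=O`. On seeing it, the forecaster thought that the electrophilic oxyl radical should pull H7 off C7.

B: This is a hydrogen atom transfer to the phthalimide N-oxyl radical. How did the site look to the forecaster?

A: The forecaster had the drawings, the changing bonds, the method and the questions, and no number. The forecaster judged that the acyloxy group on C7 would give the radical only modest help. It reasoned that the lone pair of that oxygen would be partly tied up in the ester. It argued that inductive withdrawal should work against an electrophilic abstractor. It expected no direct delocalisation, with the aromatic ring one carbon away from C7.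

B: And the ring oxygen?

A: The forecaster reasoned that the ring oxygen would only withdraw. It concluded that C7 would be a mediocre hydrogen donor.

B: What about the energy balance?

A: The forecaster thought that the new oxygen-hydrogen bond would be fairly weak, weaker than a normal secondary carbon-hydrogen bond. It expected the step to be somewhat endothermic. It reasoned that attraction between the two partners should add to the barrier, since part of it would be lost at the saddle point. It guessed a barrier above those of benzylic or ether positions.

B: And the geometry?

A: The forecaster expected a somewhat late transition state from an endothermic step, with the hydrogen closer to the oxygen than in a symmetric transfer. It guessed a stretched C7-H7 and a forming H7-O3, in a nearly linear arrangement.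

B: What comes from the calculation?

A: Gas-phase electronic energy is meant, counted from the two partners' complex. The energies and geometries were produced by OrbMol v2 (a neural network potential). The potential was built to copy ωB97M-V with def2-TZVPD. A small network taught on similar steps at the potential's target DFT level corrected the electronic energies.

B: How high is the step?

A: This step has a barrier of 27.3 kcal/mol. The blind guess of 19.0 kcal/mol for the barrier lay 8.3 kcal/mol too low. Only one starting arrangement and conformer of the partners was followed.

B: And the overall energy balance?

A: The computation yields an energy change of 15.6 kcal/mol between the minima at either end, where the products stay together as one complex.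

B: What of N5-O3, beside the oxygen that receives the hydrogen?

A: Its computed values are N5-O3 at 1.25 Å at the reactant end of the path, N5-O3 at 1.33 Å in the transition structure and N5-O3 at 1.37 Å at the end of the path.

B: Now C7-H7.

A: The optimised structures have C7-H7 at 1.09 Å at the path's start and C7-H7 at 1.36 Å in the transition structure. The forecast of 1.32 Å for C7-H7 proved 0.04 Å too short.

B: And H7-O3?

A: Here the structures carry H7-O3 at 0.98 Å at the path's end and H7-O3 at 1.19 Å in the transition structure. The forecast of 1.19 Å for H7-O3 came out right to the printed digit. Zero-point energy is left out of the electronic energies, and a hydrogen moves in this step. A hydrogen bond that is not drawn joins the former H7 to a bridging oxygen at the end.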